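`O=[N+]([O-])c1cccc([C:8]#[N+:4][S-:6])c1.C[C:5]#[C:3]Br>>C[c:5]1[s:6][n:4][c:8](-c2cccc([N+](=O)[O-])c2)[c:3]1Br`

`Fc1ccccc1[C:8]#[N+:4][S-:6].C[C:5]#[C:3]Br>>C[c:5]1[s:6][n:4][c:8](-c2ccccc2F)[c:3]1Br`

The two reactions shown share their class: either one, taken from left to right as drawn, is a 1,3-dipolar cycloaddition of a nitrile sulfide to an alkyne.

The single change between the two structures is the aryl group on C8: a benzene ring with a nitro group in the 3-nitrophenyl member, and a benzene ring with a fluorine atom in the 2-fluorophenyl member. On the left-hand side of each reaction stand two molecules. One is the nitrile sulfide, in which C8 is triply bonded to N4, and N4 is bonded to S6; N4 carries a positive formal charge and S6 a negative one. The other is the alkyne, whose C3 bears the bromine atom and whose C5 bears the methyl group. On the right-hand side stands one molecule, with a five-membered ring of S6, N4, C8, C3 and C5 and with neither formal charge. For both members the right-hand side has two new bonds: C8-C3 forms, and S6-C5 forms. C8-N4 and C3-C5, each drawn triple on the left-hand side, are ring bonds on the right-hand side and are triple no longer. The changed group stands directly on C8, an atom whose bonds change, on the left-hand side and on the right-hand side alike. Within that group, the fluorine atom sits on the ring carbon next to the one attached to C8. The nitro group sits one ring carbon further off.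

Right-hand side less left-hand side, taken between the separate, relaxed molecules of the two sides: that is either member's reaction energy; the structures of reactants and products were optimised once, at B3LYP-D3(BJ)/def2-SVP, and their harmonic frequencies come from that level too; two reaction energies within 1.0 kcal/mol of each other are too close to call; otherwise the more negative one is named as the lower; the reaction energies compared come from the single level B3LYP-D3(BJ)/def2-SVP, for the gas phase; the zero-point-corrected energy of a molecule is its electronic energy together with what its harmonic vibrations hold at absolute zero.

In electronic energy the reaction energy of the 3-nitrophenyl member is -84.0 kcal/mol and that of the 2-fluorophenyl member -81.2 kcal/mol, so that the 3-nitrophenyl member lies 2.8 kcal/mol lower.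

The reaction energies in the zero-point-corrected energy are -80.5 kcal/mol (the 3-nitrophenyl member) and -77.9 kcal/mol (the 2-fluorophenyl member): a difference of 2.6 kcal/mol, and the 3-nitrophenyl member lies lower.

The difference, the 2-fluorophenyl member's reaction energy less the 3-nitrophenyl member's, is what a formal exchange would cost or give: the 2-fluorophenyl member's reaction forwards together with the 3-nitrophenyl member's backwards.

Between electronic energy and the zero-point-corrected energy the shifts in reaction energy are +3.5 kcal/mol for the 3-nitrophenyl member, +3.3 kcal/mol for the 2-fluorophenyl member; with its sign, the difference is +2.8 kcal/mol before and +2.6 kcal/mol after the change, 0.2 kcal/mol apart.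

For 363 pairs from 281 reactions of the class, by size, reaction energies shift by 4.0 kcal/mol in the median and differences change by 0.1 kcal/mol; eight in ten differences change by no more than 0.3 kcal/mol; a lower member is named in electronic energy in 186 pairs; in the zero-point-corrected energy that member stays lower in 178, gives way in none, and the call is too close in 8; this pair was itself counted.

In the case of one more pair from this class, the difference in the zero-point-corrected energy can be put equal to the one in electronic energy, a rule that is off by 0.3 kcal/mol or less eight times out of ten; of the 186 ranked pairs the ranking survives in 178; the 0.1 kcal/mol of a difference compares with 4.0 kcal/mol for a reaction energy on its own: at least double; agreement between the two settings is counted; the accuracy of the harmonic treatment is a separate matter.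

Held against that rule, this pair's difference changes by 0.2 kcal/mol, within the rule's 0.3 kcal/mol; the 3-nitrophenyl member stays the lower member, in electronic energy and in the zero-point-corrected energy.

How often such an estimate holds was counted on some computed cases of the class; for further cases it may hold less often.

With the geometries unchanged, a better level, ωB97M-V/def2-TZVP, gives electronic reaction energies of -92.0 kcal/mol for the 3-nitrophenyl member and -89.9 kcal/mol for the 2-fluorophenyl member.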